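`COC[C@H:9]1[CH2:3][C@H:11]2[CH:6]=[CH:10][C@@H:1]1[CH:7]=[CH:4]2`

You have two bonds to break in this step, C11-C3 and C1-C9: `COC[C@H:9]1[CH2:3][C@H:11]2[CH:6]=[CH:10][C@@H:1]1[CH:7]=[CH:4]2>>COC[CH:9]=[CH2:3].[cH:11]1[cH:6][cH:10][cH:1][cH:7][cH:4]1`. What do you have to make? C9-C3 rises to a double bond, and C11-C6, C11-C4, C10-C1 and C1-C7 gain double-bond character. C6-C10 and C7-C4, drawn as double bonds on the left, are part of the six-membered ring on the right. Look at what leaves: C9 carries the methoxymethyl group, and C3 is the methylene joined to C9 and C11. As drawn, from left to right, this step is a retro-Diels-Alder loss of an alkene from a bicyclooctadiene to an arene.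

The saddle point and the minima on both sides were optimised at B3LYP-D3(BJ)/def2-SVP, and every other level here is a single point on those geometries. So what is open? How high is the barrier at the geometry's own level? What does each of the other levels give for this same saddle point? And how large is each shift?

What follows is electronic energy at B3LYP-D3(BJ)/def2-SVP in the gas phase wherever nothing else is named, with each barrier counted from the reactant at its lowest located minimum. For this step the calculation gives a barrier of 30.0 kcal/mol in electronic energy above the reactant at its lowest located minimum at B3LYP-D3(BJ)/def2-SVP in the gas phase. Stay with that functional and change the basis set, and you get a barrier of 27.3 kcal/mol in electronic energy above the reactant at its lowest located minimum at B3LYP-D3(BJ)/def2-TZVP//B3LYP-D3(BJ)/def2-SVP in the gas phase. A second functional, with that same basis set, yields a barrier of 33.8 kcal/mol in electronic energy above the reactant at its lowest located minimum at PBE0-D3(BJ)/def2-TZVP//B3LYP-D3(BJ)/def2-SVP in the gas phase. A third functional, with a basis set of its own, brings a barrier of 35.2 kcal/mol in electronic energy above the reactant at its lowest located minimum at M06-2X/6-31G(d)//B3LYP-D3(BJ)/def2-SVP in the gas phase. The fourth functional comes with two basis sets: you read a barrier of 36.4 kcal/mol in electronic energy above the reactant at its lowest located minimum at ωB97X-D/6-311+G(d,p)//B3LYP-D3(BJ)/def2-SVP in the gas phase. With its other basis set you have a barrier of 36.2 kcal/mol in electronic energy above the reactant at its lowest located minimum at ωB97X-D/def2-TZVP//B3LYP-D3(BJ)/def2-SVP in the gas phase.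

Now the two sides of the step. Where does the right side stand against the left? You start from a reaction energy in electronic energy between the separate, relaxed molecules of the two sides at B3LYP-D3(BJ)/def2-SVP in the gas phase that comes to -3.9 kcal/mol. Next comes a reaction energy in electronic energy between the separate, relaxed molecules of the two sides at B3LYP-D3(BJ)/def2-TZVP//B3LYP-D3(BJ)/def2-SVP in the gas phase that comes to -10.2 kcal/mol. The second functional gives a reaction energy in electronic energy between the separate, relaxed molecules of the two sides at PBE0-D3(BJ)/def2-TZVP//B3LYP-D3(BJ)/def2-SVP in the gas phase that comes to 1.4 kcal/mol. The third gives a reaction energy in electronic energy between the separate, relaxed molecules of the two sides at M06-2X/6-31G(d)//B3LYP-D3(BJ)/def2-SVP in the gas phase that comes to 2.6 kcal/mol. The fourth gives a reaction energy in electronic energy between the separate, relaxed molecules of the two sides at ωB97X-D/6-311+G(d,p)//B3LYP-D3(BJ)/def2-SVP in the gas phase that comes to -0.2 kcal/mol, and then a reaction energy in electronic energy between the separate, relaxed molecules of the two sides at ωB97X-D/def2-TZVP//B3LYP-D3(BJ)/def2-SVP in the gas phase that comes to -2.3 kcal/mol.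

Back to the barrier: how large is each shift, taken in the same order of levels? Set against B3LYP-D3(BJ)/def2-SVP, B3LYP-D3(BJ)/def2-TZVP//B3LYP-D3(BJ)/def2-SVP lowers the barrier, counted from the reactant at its lowest located minimum, by 2.7 kcal/mol, both in electronic energy in the gas phase. With the second functional, set against B3LYP-D3(BJ)/def2-SVP, PBE0-D3(BJ)/def2-TZVP//B3LYP-D3(BJ)/def2-SVP raises the barrier, counted from the reactant at its lowest located minimum, by 3.8 kcal/mol, both in electronic energy in the gas phase. With the third, set against B3LYP-D3(BJ)/def2-SVP, M06-2X/6-31G(d)//B3LYP-D3(BJ)/def2-SVP raises the barrier, counted from the reactant at its lowest located minimum, by 5.2 kcal/mol, both in electronic energy in the gas phase. With the fourth and its first basis set, set against B3LYP-D3(BJ)/def2-SVP, ωB97X-D/6-311+G(d,p)//B3LYP-D3(BJ)/def2-SVP raises the barrier, counted from the reactant at its lowest located minimum, by 6.4 kcal/mol, both in electronic energy in the gas phase. With its other basis set, set against B3LYP-D3(BJ)/def2-SVP, ωB97X-D/def2-TZVP//B3LYP-D3(BJ)/def2-SVP raises the barrier, counted from the reactant at its lowest located minimum, by 6.2 kcal/mol, both in electronic energy in the gas phase.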